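The question is how high the barrier of the step `C1(=NOCC[C:8]#[CH:2])CCN(C)CC1.c1cc(C[N:3]=[N+:6]=[N-:5])ccc1F>>[c:8]1(CCON=C2CCN(CC2)C)[n:3](Cc2ccc(F)cc2)[n:6][n:5][cH:2]1` stands and how long the two forming bonds are at its transition state.

The forecaster judged the alkyne unactivated on seeing the structures. The forecaster reasoned that two methylene groups kept the oxime ether away from C8, and that the oxime and piperidine parts acted only as spectators. It thought the fluorine on the ring too remote to matter much. The forecaster expected a barrier like that of a simple alkyl azide adding to a simple alkyl alkyne. It reasoned that the main cost was bending the azide and the alkyne, and that bond formation would repay this only in part. The forecaster expected weak contacts between the partners to be partly lost at the transition state, which should add to the barrier. It also expected a further cost from two substituents meeting at the same forming bond.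

The forecaster expected both forming bonds to be long at the saddle point. It expected C2-N5 to be the shorter of the two because it joined a bare terminal carbon to an unencumbered terminal nitrogen. It expected C8-N3 to be the longer because it joined the two substituted atoms, and repulsion between the chain and the benzyl group should hold it back.

Now the structures themselves. On the left, C2 is the terminal carbon of the alkyne and C8 bears the chain that runs to the oxime ether. N3 bears the fluorobenzyl group, and N5 is the terminal nitrogen of the azide. On the right, C2-N5 and C8-N3 are new bonds, in a triazole ring that also holds N6.

In kind, the step is a cycloaddition of an azide to a terminal alkyne that gives the 1,5-triazole.

Both geometries and energies come from a neural network potential, OrbMol v2. The potential was trained to match ωB97M-V with def2-TZVPD. Geometries and energies both include a correction from a small network taught on similar steps at the potential's target DFT level.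

On the height of the step, the zero is the partners' complex, with gas-phase electronic energy. The calculation arrives at a 22.9 kcal/mol barrier. The blind guess of 24.0 kcal/mol for the barrier lay 1.1 kcal/mol too high. The step as a whole has a reaction energy that comes to -73.3 kcal/mol between the path's two minima. The start is one located arrangement of the partners, in one conformer, which need not be the lowest.

For the look of the transition state, GFN2-xTB supplied both the charges and the Wiberg bond orders. The two bonds that form have a C2-N5 bond order of 0.29 in the transition structure and a C8-N3 bond order of 0.22. The alkyne and azide bonds stand at a C2-C8 bond order of 2.58, an N3-N6 bond order of 1.47 and an N6-N5 bond order of 2.05. The product has a C2-N5 length of 1.36 Å at the product end of the path and C8-N3 measuring 1.35 Å at the path's product end.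

Back at the transition state, the optimised structure has a C2-N5 length of 2.11 Å at the saddle. The forecast of 2.05 Å for C2-N5 turned out 0.06 Å too short. For the other forming bond, the same structure shows C8-N3 of length 2.20 Å at the saddle point. The forecast of 2.25 Å for C8-N3 lay 0.05 Å too long.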